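Let us name the bonds to make and to break in `c1ccc([C:3]#[N+:7][CH-:8][C:2](C2CC2)=[O:9])cc1>>c1ccc(-[c:3]2[o:9][c:2](C3CC3)[cH:8][n:7]2)cc1`. The new bond is C3-O9, and the drawing has no bond that breaks. C2-O9 drops to a single bond, C8-C2 gains double-bond character, and C3-N7, drawn triple on the left, stands in the ring on the right. On the left, N7 carries a formal plus charge and C8 a formal minus charge, while C3 bears the phenyl ring and C2 the cyclopropyl ring. The product has a five-membered ring holding one oxygen and one nitrogen. As drawn, from left to right, this step is a ring closure of a C-acyl nitrile ylide to an oxazole.

So we have three questions for the board. How high is the saddle point that separates these two ends? From which starting point do we count that height? And how far does the number move when the geometries stay and the level of theory changes?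

Before any energy, a convention: the level is ωB97M-V/def2-TZVP//B3LYP-D3(BJ)/def2-SVP in the gas phase, the energies are given in electronic energy and a barrier is counted from the reactant at its lowest located minimum, unless something else is named. On that footing, the calculation finds a barrier of 0.8 kcal/mol in electronic energy above the reactant at its lowest located minimum at ωB97M-V/def2-TZVP//B3LYP-D3(BJ)/def2-SVP in the gas phase.

Now the starting point. We have one molecule on the left, so there is no pair of partners to count from. The minimum at the reactant end of the path is a starting point of its own. From there we write a barrier of 0.8 kcal/mol in electronic energy above the minimum at the reactant end of the path at ωB97M-V/def2-TZVP//B3LYP-D3(BJ)/def2-SVP in the gas phase.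

Next comes the level of theory, with the same saddle point and the same two ends on the board. On the geometries optimised at B3LYP-D3(BJ)/def2-SVP, the saddle point's and those of the minima on both sides, the barrier in electronic energy above the reactant at its lowest located minimum in the gas phase comes to 1.2 kcal/mol at B3LYP-D3(BJ)/def2-SVP, 1.8 kcal/mol at M06-2X/6-31G(d), 2.5 kcal/mol at M06-2X/def2-TZVP, 1.4 kcal/mol at ωB97X-D/6-311+G(d,p) and 0.8 kcal/mol at ωB97M-V/def2-TZVP. We now go through three of these one at a time. For the first of the three, with B3LYP-D3(BJ)/def2-SVP as the reference, M06-2X/6-31G(d)//B3LYP-D3(BJ)/def2-SVP moves the barrier, counted from the reactant at its lowest located minimum, by no more than 0.6 kcal/mol, in electronic energy in the gas phase: the two values count as about the same. For the second, with B3LYP-D3(BJ)/def2-SVP as the reference, M06-2X/def2-TZVP//B3LYP-D3(BJ)/def2-SVP gives a barrier, counted from the reactant at its lowest located minimum, that is 1.3 kcal/mol higher, in electronic energy in the gas phase. For the third, with B3LYP-D3(BJ)/def2-SVP as the reference, ωB97X-D/6-311+G(d,p)//B3LYP-D3(BJ)/def2-SVP moves the barrier, counted from the reactant at its lowest located minimum, by no more than 0.2 kcal/mol, in electronic energy in the gas phase: the two values count as about the same.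

Where does the step lead? We draw the ring `c1ccc(-c2ncc(C3CC3)o2)cc1` at the right-hand end of the board. We note a -38.1 kcal/mol reaction energy in electronic energy between the minima at the two ends of the path at B3LYP-D3(BJ)/def2-SVP in the gas phase. We close on a -46.1 kcal/mol reaction energy in electronic energy between the minima at the two ends of the path at ωB97M-V/def2-TZVP//B3LYP-D3(BJ)/def2-SVP in the gas phase.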